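Let's begin with what the forecaster could see: the structures, the bonds that change, the level and the medium. What it could not see was any number from the calculation. So you start where it started, with the reaction as drawn: `[H]/N=[CH:6]\C.[H]/N=[C:8](\N)[N:7](C)C>>[H]/N=[C:6](\C)[N:7](C)C.[H]/N=[CH:8]\N`. Partner A is `[H]/N=[CH:6]\C`, which bears H6 and C6, and partner B is `[H]/N=[C:8](\N)[N:7](C)C`, which bears N7 and C8.

Read the labels with care. C6 carries H6 and a methyl group, and it is double-bonded to a nitrogen. C8 is also double-bonded to a nitrogen, and it carries an amino group and N7, the nitrogen of the dimethylamino group. What has to happen? C6-H6 breaks and N7-C8 breaks, while C8-H6 forms and N7-C6 forms. H6 and N7 trade places between the two carbons, and the reacting atoms form a ring of four atoms at the transition state.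

Now follow the forecaster's reasoning. What barrier should such an exchange have? The forecaster reasoned that a swap of this sort between closed-shell partners should be forbidden in the orbital sense. It expected the four atoms to be forced into a tight ring, and it concluded that both facts should weigh on the barrier. The forecaster thought that C8 would give up some stabilisation from its nitrogen lone pairs once N7 left. It reasoned that H6 would arrive hydride-like on a carbon it pictured as electron-rich, and that this should add to the cost.

And where should the saddle point sit? The forecaster judged that the two sides should be about equally stabilised, so it expected a step close to thermoneutral. The forecaster reasoned that such a step should have a central transition state, with the breaking and forming carbon-hydrogen bonds stretched to a similar degree. The forecaster concluded that C8-H6 should end slightly longer than C6-H6, and it guessed a single value for each length and for the barrier.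

Now turn to the calculation, and take the bond that H6 leaves. The path opens with C6-H6 measuring 1.10 Å at the reactant end of the path. Next comes C6-H6 measuring 1.57 Å at the transition state. The forecast of 1.37 Å for C6-H6 is 0.20 Å shorter than the calculated value.

What about the bond that H6 is heading for? The path closes with C8-H6 measuring 1.10 Å at the product end of the path. Set beside that C8-H6 measuring 1.50 Å at the transition state. The forecast of 1.42 Å for C8-H6 is 0.08 Å shorter than the calculated value and counts as a hit. But the guess that C8-H6 would be slightly longer than C6-H6 at the transition state does not hold: C8-H6 is the shorter of the two.

What of the nitrogen side of the ring? The bond that N7 leaves opens with N7-C8 measuring 1.39 Å at the reactant end of the path and reaches N7-C8 measuring 1.63 Å at the transition state. The bond that N7 is heading for stands with N7-C6 measuring 1.55 Å, on its way to N7-C6 measuring 1.37 Å at the product end of the path.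

Which atoms move at the saddle point? The calculation finds a single imaginary frequency of 830i cm-1. C8-H6 makes up 50% of the stretching of the four forming and breaking bonds in the imaginary mode, and C6-H6 makes up 49% of the stretching of the four forming and breaking bonds in the imaginary mode. N7-C6 makes up 0% of the stretching of the four forming and breaking bonds in the imaginary mode, and N7-C8 makes up 1% of the stretching of the four forming and breaking bonds in the imaginary mode.

How far has each bond come by then? You need the terms fixed for that: the bond orders are of Wiberg's kind, in the IAO basis and the charges are IAO charges, at B3LYP-D3(BJ)/def2-SVP. For the pair being made, the bond order of N7-C6 at the transition state, 0.83, is larger than that of C8-H6, 0.39. For the pair being broken, the bond order of C6-H6 at the transition state, 0.34, is smaller than that of N7-C8, 0.70. Put as progress, C8-H6 has covered 42% of the way to its product bond order at the transition state, and N7-C6 has covered 69% of the way to its product bond order. On the breaking side, C6-H6 has covered 63% of the way to its product bond order, and N7-C8 has covered 37% of the way to its product bond order. The four forming and breaking bonds have made 53% of their change in bond order on average. The blind forecast that the transition state would be central holds: the transition state is central.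

And the sequence along the path? Along the path N7-C6 changes before C8-H6, and along the path C6-H6 and C8-H6 change together. Along the path N7-C8 lags behind N7-C6. The path runs in two stages through a single transition state, with no minimum between them.

That leaves the energy. Energies are given in electronic energy at M06-2X/def2-TZVP//B3LYP-D3(BJ)/def2-SVP in the gas phase, unless something else is named, and a barrier is counted from the complex of the two partners. How do the two ends of the path compare? The step comes with a reaction energy in electronic energy between the minima at the two ends of the path at M06-2X/def2-TZVP//B3LYP-D3(BJ)/def2-SVP in the gas phase that comes to -4.5 kcal/mol.

What goes into the climb? You can split it into the cost of distorting each partner and the interaction between them. The electronic distortion energy of partner B at B3LYP-D3(BJ)/def2-SVP in the gas phase, 35.2 kcal/mol, is smaller than that of partner A, 80.9 kcal/mol. The other term is an electronic interaction energy of -48.4 kcal/mol between the two distorted partners at the transition state at B3LYP-D3(BJ)/def2-SVP in the gas phase.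

And the barrier itself, counted from the complex? On the geometries optimised at B3LYP-D3(BJ)/def2-SVP, the saddle point's and those of the minima on both sides, the barrier in electronic energy above the complex of the two partners in the gas phase comes to 78.7 kcal/mol at B3LYP-D3(BJ)/def2-SVP, 81.0 kcal/mol at ωB97M-V/def2-TZVP and 80.1 kcal/mol at M06-2X/def2-TZVP. The blind forecast of 55.0 kcal/mol for the barrier in electronic energy above the complex of the two partners at M06-2X/def2-TZVP//B3LYP-D3(BJ)/def2-SVP in the gas phase lies 25.1 kcal/mol under the calculated value.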